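Which bonds have to be made and which broken to carry `Clc1ccc(-c2cn[c:2]([N:7]=[N+:9]=[N-:5])[n:3]c2)cc1>>Clc1ccc(-c2cn[c:2]3[n:7][n:9][n:5][n:3]3c2)cc1` from its left side to its right?

The step drawn here, read from left to right, is an azide-tetrazole ring closure.

N3-N5 is the one new bond. No bond is lost outright: every pair of atoms joined on the left is still joined on the right. C2-N7, a single bond on the left, gains double-bond character on the right.

What is the molecule on the left? The reactant `[N-:5]=[N+:9]=[N:7][c:2]1ncc(-c2ccc(Cl)cc2)c[n:3]1` is a pyrimidine with the azide group on C2 and a para-chlorophenyl group on the ring carbon opposite C2. The three nitrogens of the azide group form a chain that runs N7, N9, N5 from C2 to its free end. N9 bears a formal plus charge and N5 a formal minus charge. N3 is a ring nitrogen next to C2, and it carries no substituent.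

What is the molecule on the right? The product `Clc1ccc(-c2cnc3nnnn3c2)cc1` is an isomer of the reactant, again a single molecule, with two fused rings: a five-membered ring of one carbon and four nitrogens, and a six-membered ring. It bears no formal charge.

How do the two sides connect? N5, the free end of the chain, bonds to N3, so a ring closes through C2, N7 and N9. N3 goes from two ring bonds to three and becomes a nitrogen shared by both rings. The formal charges on N9 and N5 are gone on the right.

Everything here is at B3LYP-D3(BJ)/def2-SVP in the gas phase, the geometries and harmonic frequencies too; a reaction energy here is the product side's energy less the reactant side's, taken between the reactant and the product, each at its lowest located minimum; the class is one in which one molecule becomes another; 298.15 K, every species an ideal gas at 1 atm. For this step the calculation gives a reaction energy of 6.4 kcal/mol in electronic energy and of 8.4 kcal/mol in free energy: its correction is +2.0 kcal/mol. The number of molecules stays the same, so translation and nearly all rotation carry over: the entropy term alone comes to +1.8 kcal/mol; beside the entropy term stands +0.2 kcal/mol of zero-point energy and thermal enthalpy. Whatever the class, over 14,077 computed steps in which one molecule becomes another, the largest with 26 non-hydrogen atoms, the correction has a median of 0.0 kcal/mol, and four in five lie between -1.7 kcal/mol and +2.8 kcal/mol; so a step of no known class is estimated by its electronic reaction energy unchanged, with 2.8 kcal/mol as the margin. For the 401 steps counted in this class alone the correction has a median of +2.2 kcal/mol and spans +1.9 kcal/mol to +2.7 kcal/mol in four cases of five; the step told here stands inside that range. On a further step of the class the estimate of the reaction energy in free energy is its electronic reaction energy plus 2.2 kcal/mol, give or take 0.5 kcal/mol, that range's farthest reach from its median; what the margin covers is the correction's spread, not the error of a reaction energy. This step by the coarser rule: 6.4 kcal/mol unchanged, against 8.4 kcal/mol from the calculation, a gap of 2.0 kcal/mol, inside that rule's margin of 2.8 kcal/mol. Worked with the class's median, 6.4 kcal/mol plus 2.2 kcal/mol comes to 8.6 kcal/mol, 0.2 kcal/mol from the computed 8.4 kcal/mol, inside the class's margin of 0.5 kcal/mol; here the class's rule comes nearer.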